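`C=[C:9]=[N:1]/[N:7]=[C:3](\C)N`

One bond has to be made: C3-C9 forms, joining the two ends of the chain C9, N1, N7, C3 in `C=[C:9]=[N:1]/[N:7]=[C:3](\C)N`. No bond is broken outright. Along the chain the drawn bond orders are redistributed: N1-C9 drops to a single bond, N7-N1 rises to a double bond, and C3-N7 drops to a single bond. The product `C=[C:9]1[N:1]=[N:7][C:3]1(C)N` is therefore a ring of four members in which C9 keeps its double bond to the terminal methylene carbon outside the ring, while C3 carries the methyl group and the amino group. At the saddle point the reacting atoms form a ring of four atoms, C9, N1, N7 and C3.

The saddle point and the minima on both sides of it were optimised at B3LYP-D3(BJ)/def2-SVP; every other level enters as a single point on those geometries. Two questions are open. How high is the barrier to this ring closure? By how much does that number move when the level is changed while the structures stay as they are?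

An energy needs a convention, and here barriers are counted from the minimum at the reactant end of the path; unless something else is named they are given in electronic energy, in the gas phase, at B3LYP-D3(BJ)/def2-SVP. The shifts come before the barriers themselves. For the level that carries the same name apart from its correction term, going from B3LYP-D3(BJ)/def2-SVP to B3LYP/def2-SVP//B3LYP-D3(BJ)/def2-SVP, in electronic energy in the gas phase, raises the barrier, counted from the minimum at the reactant end of the path, by 1.4 kcal/mol. For the remaining level, going from B3LYP-D3(BJ)/def2-SVP to ωB97M-V/def2-TZVP//B3LYP-D3(BJ)/def2-SVP, in electronic energy in the gas phase, lowers the barrier, counted from the minimum at the reactant end of the path, by 1.5 kcal/mol.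

Now the barriers, in the same order of levels. For the closure of C3-C9 the calculation finds a barrier of 44.3 kcal/mol in electronic energy above the minimum at the reactant end of the path at B3LYP-D3(BJ)/def2-SVP in the gas phase. The single point next in line yields a barrier of 45.7 kcal/mol in electronic energy above the minimum at the reactant end of the path at B3LYP/def2-SVP//B3LYP-D3(BJ)/def2-SVP in the gas phase. The remaining single point comes to a barrier of 42.8 kcal/mol in electronic energy above the minimum at the reactant end of the path at ωB97M-V/def2-TZVP//B3LYP-D3(BJ)/def2-SVP in the gas phase.

What does the four-membered product cost relative to the open chain? On the optimised structures the answer is a 19.6 kcal/mol reaction energy in electronic energy between the minima at the two ends of the path at B3LYP-D3(BJ)/def2-SVP in the gas phase. The next level in the sequence has a 21.2 kcal/mol reaction energy in electronic energy between the minima at the two ends of the path at B3LYP/def2-SVP//B3LYP-D3(BJ)/def2-SVP in the gas phase. The sequence closes with a 12.7 kcal/mol reaction energy in electronic energy between the minima at the two ends of the path at ωB97M-V/def2-TZVP//B3LYP-D3(BJ)/def2-SVP in the gas phase.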